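Which bonds change in `CC(C)(C)C[S:5][O:7][CH2:6][C:4]#[C:1]C>>CC(C)(C)C[S@@:5]([C:1](C)=[C:4]=[CH2:6])=[O:7]`, and what does the molecule look like on each side?

C1-S5 has to be made and C6-O7 has to be broken. As drawn, from left to right, this step is a [2,3]-sigmatropic rearrangement of a propargylic sulfenate to an allenyl sulfoxide. Take the left side slowly. The reactant is an open chain whose sulfur, S5, carries a neopentyl group and is singly bonded to O7. O7 is joined to C6, a methylene carbon, and C6 is joined to C4. C4 and C1 share a triple bond, and C1 carries a methyl group at the end of the chain. Now the right side, the allenyl sulfoxide. O7 is bonded to S5 alone, and O7-S5 rises to a double bond. C4-C6 rises to a double bond as well, and C1-C4, triple on the left, is a double bond on the right. C4 therefore stands between two double bonds, with a terminal methylene at C6 and the methyl group at C1. S5 now holds three different partners, the neopentyl group, O7 and C1, and it is drawn with a defined configuration.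

A reaction energy is the difference between the reactant and the product, each at its lowest located minimum; one set of geometries, optimised at B3LYP-D3(BJ)/def2-SVP, serves both levels; the energies are electronic, in the gas phase. For this step the calculation gives a reaction energy of 7.1 kcal/mol at B3LYP-D3(BJ)/def2-SVP and of -4.6 kcal/mol at B3LYP-D3(BJ)/def2-TZVP, a shift of -11.7 kcal/mol; the reaction energy's sign turns between the two levels. In this class, with 89 steps counted, the shift has a median of -11.8 kcal/mol, eight of ten from -12.8 kcal/mol to -11.3 kcal/mol; this step is among those counted and lies inside that span. Given a further step of the class, the reaction energy at B3LYP-D3(BJ)/def2-TZVP is estimated as the one at B3LYP-D3(BJ)/def2-SVP less 11.8 kcal/mol, allowing 1.0 kcal/mol, as far as that span reaches from the median; the margin tells how well the one level can stand in for the other in this class, not how accurate either is. Applied to this step, the rule turns 7.1 kcal/mol into -4.7 kcal/mol (less 11.8 kcal/mol), against -4.6 kcal/mol at B3LYP-D3(BJ)/def2-TZVP, a gap of 0.1 kcal/mol, inside the margin.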